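Bonds first: in `c1(nc(Nc2n(ncc2)C)ncc1C)-c1cn2[c:2](c1)[CH2:5]N(C2=O)[C@H](CO)c1cc(F)cc(OC)c1.O=C1[N:9](C(c2c1cccc2)=O)[O:1]>>c1c(-c2c(C)cnc(Nc3ccnn3C)n2)cn2C(=O)N([CH:5][c:2]12)[C@@H](c1cc(cc(c1)OC)F)CO.O=C1c2c(C([N:9]1[OH:1])=O)cccc2`, C5-H5 has to break and H5-O1 has to form. This is a hydrogen atom transfer to the phthalimide N-oxyl radical.

Now for what stands around those atoms. The substrate has a five-membered ring holding a carbonyl group and two nitrogens. C5 belongs to that ring and carries two hydrogens, H5 being one of them. One neighbour of C5 is C2, a carbon shared with the pyrrole ring. The other is a nitrogen bearing the side chain with the hydroxymethyl group and the fluorinated methoxyphenyl ring. On the other partner, O1 sits on N9, and N9 stands between the two carbonyl groups of the phthalimide oxyl. In the products, C5 keeps one hydrogen and carries the unpaired electron, while O1 carries the former H5.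

So there are some plain questions to ask. Where does H5 sit between C5 and O1 in the transition structure? What happens to the lengths of C5-C2 and N9-O1, the bonds next to the reacting atoms? How large is the barrier, and where does the step come out?

Take H5 first. The transition state has an H5-O1 length of 1.27 Å and C5-H5 at 1.29 Å. For comparison, the substrate side has C5-H5 of length 1.09 Å at the path's start, and the product side has an H5-O1 distance of 0.97 Å at the path's product end.

Next, the bond from C5 into the pyrrole ring. The three pictures give C5-C2 of length 1.50 Å in the path's first minimum, a C5-C2 distance of 1.45 Å at the saddle point and a C5-C2 distance of 1.39 Å at the path's product end. On the oxyl partner, the same three pictures give an N9-O1 separation of 1.25 Å at the reactant end, an N9-O1 distance of 1.32 Å in the transition state and an N9-O1 distance of 1.36 Å in the path's last minimum.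

Now the energies. For these, gas-phase free energy (298 K, 1 atm, Grimme's treatment of low modes) is meant, measured from the partners' complex. The neural network potential OrbMol v2 produced both energies and geometries. The potential imitates ωB97M-V with def2-TZVPD. The electronic energies were corrected by a small network taught on like steps at the potential's target DFT level. This step has a barrier of 19.4 kcal/mol. Its balance is a 2.8 kcal/mol reaction energy, between the minima at either end, with the products together as one complex. One conformer and arrangement of the partners was followed, and a lower one is not ruled out. The thermal terms come from the potential without the correction.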